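Question: for the addition of propene `C=CC` to carbamic acid `NC(=O)O`, giving `C=CCC(N)(O)O`, how high is the barrier, how long are the two forming bonds at the saddle point, and where between the two sides does the transition state stand?

The forecaster thought at once of a carbonyl-ene reaction closing through one cyclic transition state. The labelled reaction is `N[C:1](O)=[O:4].[CH3:6][CH:5]=[CH2:7]>>N[C:1](O)([OH:4])[CH2:7][CH:5]=[CH2:6]`. As drawn, C1-C7 forms, O4-H6 forms and C6-H6 breaks. The double bond drawn at C5-C7 in propene drops to a single bond in the product, C6-C5 rises to a double bond, and C1-O4 drops to a single bond. The six reacting atoms C1, O4, H6, C6, C5 and C7 form a ring at the transition state.

The forecaster reasoned that the carbonyl partner would be a poor one. It argued that the amino group and the hydroxy group on C1 should both feed lone-pair density into the carbonyl carbon, and that this should make C1 a weaker target for C7. The forecaster held that turning C1 into a tetrahedral carbon would give up that delocalisation, and it expected the transition state to pay for a share of the cost. The forecaster judged that propene would bring no help either, since it thought the alkene carries no group that would ease the hydrogen transfer. The barrier was therefore expected to stand above that of an ene reaction with a simple aldehyde. The forecaster assumed that a sluggish step with so little gain should have its transition state displaced toward the product. It therefore expected a fairly short C1-C7 contact, and it expected H6 to sit close to O4.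

Now the calculation, geometry first. The saddle point shows lengths of 2.02 Å for C1-C7 and 1.29 Å for O4-H6 and 1.35 Å for C6-H6 at the transition state. For the electronic picture, the bond orders are of Wiberg's kind, in the IAO basis and the charges are IAO charges, at B3LYP-D3(BJ)/def2-SVP on the data set's geometries. The two forming bonds come out with a bond order of 0.46 for C1-C7 at the transition state and a bond order of 0.40 for O4-H6, and the breaking bond keeps a bond order of 0.45 for C6-H6. On how far each has come: C1-C7 has made 49% of its change in bond order, O4-H6 has made 47% of its change in bond order, and C6-H6 has made 53% of its change in bond order. For the three as a group, the three forming and breaking bonds have made 50% of their change in bond order on average. The other three ring bonds show a bond order of 1.42 for C5-C7, a bond order of 1.38 for C6-C5 and a bond order of 1.35 for C1-O4. The charges give C1 with a charge of 0.53 e and O4 with a charge of -0.49 e, with the former H6 with a charge of 0.26 e between the two heavy atoms that share it.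

The question of height needs a convention: what follows is electronic energy at B3LYP-D3/TZVP in the gas phase wherever nothing else is named, with each barrier counted from the separate reactants, each as the data set optimised it on its own. The energies are the RGD1 data set's own, at B3LYP-D3/TZVP; the set assigned the saddle point to this reaction with a trained classifier and reports no path followed from it at a DFT level; bond orders and charges are ours, at B3LYP-D3(BJ)/def2-SVP on the data set's geometries. The calculation gives a barrier of 46.0 kcal/mol in electronic energy at B3LYP-D3/TZVP in the gas phase (above the separate reactants, each as the data set optimised it on its own). For the balance of the two sides it gives a reaction energy of 5.4 kcal/mol in electronic energy at B3LYP-D3/TZVP in the gas phase (between the molecules of the two sides, each as the data set optimised it on its own). The back reaction has a reverse barrier of 40.6 kcal/mol in electronic energy at B3LYP-D3/TZVP in the gas phase (above the product as the data set optimised it on its own).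

The verdicts follow, item by item. On the height: the blind forecast of 44.0 kcal/mol for the barrier in electronic energy at B3LYP-D3/TZVP in the gas phase (above the separate reactants, each as the data set optimised it on its own) came out 2.0 kcal/mol too low, which counts as a hit. On the carbon-carbon contact: the blind forecast of 2.02 Å for C1-C7 at the transition state came out exactly right, which counts as a hit. On the oxygen-hydrogen contact: the forecast of 1.25 Å for O4-H6 came out 0.04 Å too short, which counts as a hit. On the place of the saddle point between the two sides: the blind forecast that the transition state would be late does not hold: this is a central transition state. A second calculation, at the more reliable ωB97M-V/def2-TZVP//B3LYP-D3(BJ)/def2-SVP and with each molecule at its lowest located minimum, gives this step a forward barrier of 55.3 kcal/mol.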